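Here is the step on the board: `C1CC1[N+:9](=[CH2:2])[O-:6].FC(F)(F)[N:3]=[CH2:7]>>FC(F)(F)[N:3]1[O:6][N:9](C2CC2)[CH2:2][CH2:7]1`. Two bonds have to be made, C2-C7 and O6-N3. C2-N9 drops to a single bond, and C7-N3 drops to a single bond. In `[CH2:2]=[N+:9]([O-:6])C1CC1`, N9 carries the cyclopropyl group and a formal positive charge, and O6 carries a formal negative charge. In `[CH2:7]=[N:3]C(F)(F)F`, N3 carries the trifluoromethyl group. The product `FC(F)(F)[N:3]1[CH2:7][CH2:2][N:9](C2CC2)[O:6]1` has a five-membered ring. Its ring atoms are N3, O6, N9, C2 and C7.

As drawn, from left to right, this step is a 1,3-dipolar cycloaddition of a nitrone to an imine. This way round is computed here as a rival to the other one; whether partners of these two kinds take it in an experiment is not said here.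

We are looking at the exo transition state. So what do we mean when we say "the barrier" of this step? How high is the saddle point, and above what? Do we start the count from the two molecules apart, or from the complex they form? And if we keep the geometries and change the level, what happens to the number?

We need one agreed count before any number goes on the board: the level is ωB97M-V/def2-TZVP//B3LYP-D3(BJ)/def2-SVP in the gas phase and the energies are given in electronic energy, unless something else is named; a barrier is counted from the separated molecules. For our saddle point, the calculation gives a 12.3 kcal/mol barrier in electronic energy above the separated molecules at ωB97M-V/def2-TZVP//B3LYP-D3(BJ)/def2-SVP in the gas phase. That zero has the two molecules apart from each other. Our second number is an 18.1 kcal/mol barrier in electronic energy above the complex of the two partners at ωB97M-V/def2-TZVP//B3LYP-D3(BJ)/def2-SVP in the gas phase.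

How far apart do the two zeros lie? For that question we go to the level of the geometries. Counted from the complex of the two partners the barrier in electronic energy at B3LYP-D3(BJ)/def2-SVP in the gas phase is 8.3 kcal/mol higher than counted from the separated molecules. One caution: in a basis of this size each partner borrows the other's basis functions once the two are close, which lowers the complex and the transition state by a few kcal/mol against the separated molecules (basis-set superposition).

Now we go back to the separated molecules as our zero and turn to the level. Side by side, with the saddle point and the minima on both sides kept as optimised at B3LYP-D3(BJ)/def2-SVP, the barrier in electronic energy above the separated molecules in the gas phase comes to 5.5 kcal/mol at B3LYP-D3(BJ)/def2-SVP, 5.3 kcal/mol at B3LYP-D3(BJ)/6-31G(d), 8.1 kcal/mol at PBE0-D3(BJ)/def2-TZVP and 12.3 kcal/mol at ωB97M-V/def2-TZVP. What does each change of level do to the barrier? We take the shifts one at a time. Going from B3LYP-D3(BJ)/def2-SVP to B3LYP-D3(BJ)/6-31G(d)//B3LYP-D3(BJ)/def2-SVP, in electronic energy in the gas phase, moves the barrier, counted from the separated molecules, by 0.2 kcal/mol, which counts as about the same. In the same way, going from B3LYP-D3(BJ)/def2-SVP to PBE0-D3(BJ)/def2-TZVP//B3LYP-D3(BJ)/def2-SVP, in electronic energy in the gas phase, raises the barrier, counted from the separated molecules, by 2.6 kcal/mol.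

Where does the step lead? We have a reaction energy in electronic energy between the minima at the two ends of the path at B3LYP-D3(BJ)/def2-SVP in the gas phase that comes to 10.2 kcal/mol. We also have a reaction energy in electronic energy between the minima at the two ends of the path at ωB97M-V/def2-TZVP//B3LYP-D3(BJ)/def2-SVP in the gas phase that comes to 5.6 kcal/mol.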